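On the six-membered ring of `FC(F)(F)c1cccc(-[c:11]2[n:1][n:3][cH:7][n:2][n:10]2)c1`, C11 carries a phenyl ring with a trifluoromethyl group in the meta position, C7 carries a hydrogen, and each of these two carbons stands between two ring nitrogens. In `CO[C:6]#[CH:4]`, C6 carries the methoxy group and C4 the terminal hydrogen. The step is drawn as `FC(F)(F)c1cccc(-[c:11]2[n:1][n:3][cH:7][n:2][n:10]2)c1.CO[C:6]#[CH:4]>>CO[C:6]1=[CH:4][C@:11]2(c3cccc(C(F)(F)F)c3)[N:1]=[N:3][C@H:7]1[N:2]=[N:10]2`. As drawn, from left to right, this step is a Diels-Alder reaction of an azine with an alkyne. Two bonds form, C11-C4 and C7-C6. As drawn, N1-N3 and N10-N2 rise to double bonds, and C4-C6 ends as a double bond.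

The forecaster reasoned that the ring would serve as an electron-poor diene and the methoxy alkyne as an electron-rich partner. It expected the aryl group to lower the ring's acceptor orbital. The methoxy group was expected to raise the alkyne's donor orbital. Such a match should ease the approach of the two partners. Some cost should remain for disturbing the ring and bending the alkyne. The forecaster expected the step to release energy because two new sigma bonds would outweigh the pi bonding given up. The change from alkyne to alkene should add to that release. Lost conjugation of the aryl group at C11 should temper it.

How high is the climb? Here the level is ωB97M-V/def2-TZVP//B3LYP-D3(BJ)/def2-SVP in the gas phase, energies are told in electronic energy and a barrier is measured from the separated molecules, save where something else is named. The calculation gives a 15.7 kcal/mol barrier at ωB97M-V/def2-TZVP//B3LYP-D3(BJ)/def2-SVP in the gas phase, in electronic energy, above the separated molecules. The blind forecast of 10.0 kcal/mol for the barrier in electronic energy above the separated molecules at ωB97M-V/def2-TZVP//B3LYP-D3(BJ)/def2-SVP in the gas phase turned out 5.7 kcal/mol too low.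

The same saddle point carries other numbers in other kinds of energy. Zero-point energy brings a 16.4 kcal/mol barrier at ωB97M-V/def2-TZVP//B3LYP-D3(BJ)/def2-SVP in the gas phase, in electronic energy with zero-point energy, above the separated molecules. The enthalpy of activation is the enthalpy difference between the saddle point and the separated molecules, with zero-point and thermal energy included. That kind of energy gives a 15.9 kcal/mol barrier at ωB97M-V/def2-TZVP//B3LYP-D3(BJ)/def2-SVP in the gas phase, in enthalpy, above the separated molecules. Free energy comes next, with a 29.0 kcal/mol barrier at ωB97M-V/def2-TZVP//B3LYP-D3(BJ)/def2-SVP in the gas phase, in free energy (harmonic, 1 atm), above the separated molecules. The other standard state gives a 27.1 kcal/mol barrier at ωB97M-V/def2-TZVP//B3LYP-D3(BJ)/def2-SVP in the gas phase, in free energy (harmonic, 1 M), above the separated molecules. The treatment of low modes yields a 29.9 kcal/mol barrier at ωB97M-V/def2-TZVP//B3LYP-D3(BJ)/def2-SVP in the gas phase, in free energy (low modes after Grimme, 1 atm), above the separated molecules. With both choices applied, the step has a 28.0 kcal/mol barrier at ωB97M-V/def2-TZVP//B3LYP-D3(BJ)/def2-SVP in the gas phase, in free energy (low modes after Grimme, 1 M), above the separated molecules.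

Now the level of theory, on unchanged geometries: the barrier in electronic energy above the separated molecules in the gas phase, always with the saddle point and the minima on both sides as optimised at B3LYP-D3(BJ)/def2-SVP, comes to 12.7 kcal/mol at B3LYP-D3(BJ)/def2-SVP, 11.0 kcal/mol at B3LYP-D3(BJ)/6-31G(d), 18.8 kcal/mol at ωB97X-D/def2-TZVP and 15.7 kcal/mol at ωB97M-V/def2-TZVP. Going from B3LYP-D3(BJ)/def2-SVP to B3LYP-D3(BJ)/6-31G(d)//B3LYP-D3(BJ)/def2-SVP, in electronic energy in the gas phase, lowers the barrier, counted from the separated molecules, by 1.7 kcal/mol. Going from B3LYP-D3(BJ)/def2-SVP to ωB97X-D/def2-TZVP//B3LYP-D3(BJ)/def2-SVP, in electronic energy in the gas phase, raises the barrier, counted from the separated molecules, by 6.1 kcal/mol.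

Continuum solvent models come last. At B3LYP-D3(BJ)/def2-SVP, in electronic energy, a conductor-like polarizable continuum model of acetonitrile in place of the gas phase raises the barrier, counted from the separated molecules, by 1.2 kcal/mol. Next, at B3LYP-D3(BJ)/def2-SVP, in electronic energy, the SMD (solvation model based on density) continuum model of acetonitrile in place of the gas phase raises the barrier, counted from the separated molecules, by 3.1 kcal/mol. At B3LYP-D3(BJ)/def2-SVP, in electronic energy, a conductor-like polarizable continuum model of toluene in place of the gas phase moves the barrier, counted from the separated molecules, by 0.8 kcal/mol: the two values count as about the same. Then, at B3LYP-D3(BJ)/def2-SVP, in electronic energy, the SMD (solvation model based on density) continuum model of toluene in place of the gas phase raises the barrier, counted from the separated molecules, by 3.2 kcal/mol.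

The step leads to the bridged product. The path has a -41.1 kcal/mol reaction energy at ωB97M-V/def2-TZVP//B3LYP-D3(BJ)/def2-SVP in the gas phase, in electronic energy, between the minima at the two ends of the path. It also has a -35.7 kcal/mol reaction energy at B3LYP-D3(BJ)/def2-SVP in the gas phase, in electronic energy, between the minima at the two ends of the path. The step has a -46.6 kcal/mol reaction energy at ωB97M-V/def2-TZVP//B3LYP-D3(BJ)/def2-SVP in the gas phase, in electronic energy, between the separate, relaxed molecules of the two sides. The blind forecast of -28.0 kcal/mol for the reaction energy in electronic energy between the separate, relaxed molecules of the two sides at ωB97M-V/def2-TZVP//B3LYP-D3(BJ)/def2-SVP in the gas phase turned out 18.6 kcal/mol too high.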